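`CS[C:5]1=[CH:11][C@:4]2(Cl)[C:1](=O)[O:10][C@H:2]1[CH:3]=[CH:6]2>>O=[C:1]=[O:10].CS[c:5]1[cH:2][cH:3][cH:6][c:4](Cl)[cH:11]1`

`CC(C)(C)[C:5]1=[CH:11][C@:4]2(Cl)[C:1](=O)[O:10][C@H:2]1[CH:3]=[CH:6]2>>O=[C:1]=[O:10].CC(C)(C)[c:5]1[cH:2][cH:3][cH:6][c:4](Cl)[cH:11]1`

The two reactions shown share their class: either one, taken from left to right as drawn, is a retro-Diels-Alder loss of carbon dioxide from the bicyclic adduct of a 2-pyrone and an alkyne.

The methylthio member and the tert-butyl member start from the same bicyclic frame, built on a six-membered all-carbon ring. Across that ring runs a bridge of two atoms: the carbonyl carbon C1 on C4 and the oxygen O10 on C2. C4 also carries the chlorine. The left-hand side of each reaction holds this one molecule, with C11-C5 and C6-C3 drawn as double bonds. The right-hand side holds two molecules: carbon dioxide, made up of C1, O10 and the carbonyl oxygen, and a chlorobenzene built from the six ring carbons. In both reactions, C4-C1 and C2-O10 are gone. O10-C1 rises to a double bond. C4-C6, C4-C11, C3-C2 and C2-C5 gain double-bond character, while C11-C5 and C6-C3 become bonds of the benzene ring. One group separates the members: the methylthio group in the methylthio member, the tert-butyl group in the tert-butyl member. On the left-hand side it sits on the alkene carbon C5, next to C2, an end of the broken C2-O10, and one atom further from C4, the end of the broken C4-C1. On the right-hand side it sits on ring carbon C5, with C11 between it and the chlorine-bearing C4.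

Reaction energies are ranked with their signs, the more negative being the lower, and not ranked at 1.0 kcal/mol or less apart; the reaction energies compared are electronic ones, from the single level B3LYP-D3(BJ)/def2-SVP; the structures of reactants and products were optimised once, in the gas phase, and both media use them; either member's reaction energy is a difference between the separate, relaxed molecules of the two sides: right-hand side less left-hand side.

Taken in the gas phase, the reaction energy is -50.0 kcal/mol in the methylthio member's case and -49.1 kcal/mol in the tert-butyl member's; with a difference of 0.9 kcal/mol no lower member is named.

In a conductor-like polarizable continuum model of toluene the reaction energy of the methylthio member is -48.4 kcal/mol and that of the tert-butyl member -47.3 kcal/mol: the methylthio member is lower in reaction energy by 1.1 kcal/mol.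

On paper, the tert-butyl member's reaction forwards and the methylthio member's backwards add up to an exchange, whose energy is the tert-butyl member's reaction energy less the methylthio member's.

Between the gas phase and the conductor-like model of toluene the shifts in reaction energy are +1.6 kcal/mol for the methylthio member, +1.8 kcal/mol for the tert-butyl member; the difference between the two changes by 0.2 kcal/mol, from +0.9 kcal/mol to +1.1 kcal/mol.

The count for this class covers 326 pairs built from 245 reactions: a reaction energy shifts by 1.6 kcal/mol in the median, a difference by 0.1 kcal/mol (sizes only); eight in ten differences change by 0.3 kcal/mol at most; a lower member is named in the gas phase in 247 pairs; in the conductor-like model of toluene that member stays lower in 239, gives way in none, and the call is too close in 8; this pair is one of the pairs counted for the class.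

In the case of one more pair from this class, no correction is applied: the difference in the gas phase is taken over in the conductor-like model of toluene, and eight times out of ten that misses by 0.3 kcal/mol or less; of the 247 ranked pairs the ranking survives in 239; one reaction energy alone shifts by 1.6 kcal/mol in the median, at least double the 0.1 kcal/mol of a difference; whether the continuum model is right in itself, these counts do not say.

This pair's own difference changes by 0.2 kcal/mol between the two settings, within the rule's 0.3 kcal/mol; in the gas phase no lower member can be named, while in the conductor-like model of toluene the methylthio member lies lower.

How often such an estimate holds was counted on some computed cases of the class; for further cases it may hold less often.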